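A: The reaction as drawn is `n1(c(=O)n(C)c2c(c1=O)n(C)c(n2)/C=C/c1cccc(c1)O)C[C:8]#[CH:7].C1(CCCCC1)[N:2]=[N+:5]=[N-:1]>>[cH:7]1[c:8]([n:1][n:5][n:2]1C1CCCCC1)Cn1c(=O)c2n(C)c(/C=C/c3cccc(O)c3)nc2n(C)c1=O`. C7 is the terminal alkyne carbon and carries one hydrogen. C8 carries a methylene group, and that methylene sits on a ring nitrogen between two carbonyl groups of the fused ring system. The vinyl group with its hydroxyphenyl ring stands on the five-membered ring of that system, several bonds from the alkyne.

B: And the azide?

A: N2 carries the cyclohexyl ring, N5 is the central nitrogen with the formal plus charge, and N1 is the terminal nitrogen with the formal minus charge.

B: Which bonds have to form, and which have to break?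

A: C7-N2 and C8-N1 form, and the drawn structures show no bond that breaks. So the carbon with the hydrogen joins the nitrogen with the cyclohexyl ring, and the carbon with the methylene joins the terminal nitrogen. C7-C8 is drawn as a triple bond in the substrate, N2-N5 and N5-N1 as double bonds in the azide. In the product all five of these atoms are ring atoms.

B: This is a cycloaddition of an azide to a terminal alkyne that gives the 1,4-triazole.

A: Then the questions are open. How long are the two new bonds at the saddle point, and which of them is the longer?

B: C8-N1 in the transition state, 2.23 Å, is longer than C7-N2, 2.09 Å.

A: And on the product side?

B: The calculation finds C7-N2 measuring 1.35 Å at the path's product end and a C8-N1 distance of 1.36 Å at the product end.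

A: Those are distances. What of the bonding itself?

B: GFN2-xTB provided both the charges and the Wiberg bond orders. The computation finds C7-N2 with a bond order of 0.27 in the transition state and C8-N1 with a bond order of 0.24.

A: And the bonds that stay in place, the one between the alkyne carbons and the two inside the azide?

B: The computed structure has C7-C8 with a bond order of 2.59, N2-N5 with a bond order of 1.46 and N5-N1 with a bond order of 2.11.

A: What is the barrier, then?

B: Energies are gas-phase electronic energy, counted from the separate molecules. The origin of coordinates and energies is the neural network potential OrbMol v2. The potential approximates ωB97M-V/def2-TZVPD. Energies and geometries both carry a correction from a small network taught on similar steps at the potential's target DFT level. The step carries an activation barrier of 18.3 kcal/mol. The barrier belongs to a single starting conformer.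

A: And what lies on the far side of it, once the triazole ring is closed?

B: The computation yields an energy of reaction of -76.3 kcal/mol, between the isolated, relaxed molecules of both sides.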